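`CO[C:8]([CH:4]=[CH2:6])=[CH2:9].O=C1C=C(F)C(=O)[CH:1]=[CH:7]1`

The ring to watch is the one at the saddle point: six reacting atoms, C6, C7, C1, C9, C8 and C4. The reaction as drawn:

`CO[C:8]([CH:4]=[CH2:6])=[CH2:9].O=C1C=C(F)C(=O)[CH:1]=[CH:7]1>>CO[C:8]1=[CH:4][CH2:6][C@H:7]2C(=O)C=C(F)C(=O)[C@H:1]2[CH2:9]1`

The step drawn here, read from left to right, is a Diels-Alder reaction.

Reading the structures, two bonds form, C6-C7 and C9-C1, each joining a methylene end of the diene `[CH2:6]=[CH:4][C:8](=[CH2:9])OC` to a ring carbon of `O=C1[CH:7]=[CH:1]C(=O)C(F)=C1`. C7-C1 drops to a single bond, and so do C6-C4 and C8-C9, while C4-C8 rises to a double bond. The methoxy group stays on C8, and the fluorine stays on the other ring double bond. The drawn product carries a new six-membered ring, fused to the old ring at C7 and C1. The saddle point is endo: the rest of the dienophile's ring, the ring that holds C7 and C1, points towards the diene's two inner carbons, C4 and C8.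

The saddle point and the minima on both sides come from optimisation at B3LYP-D3(BJ)/def2-SVP, and every other level here is a single point on those geometries. How high is the barrier at each level? How far does each level's number sit from the reference? And what are the reaction energies?

For the numbers, what follows is electronic energy at B3LYP-D3(BJ)/def2-SVP in the gas phase wherever nothing else is named, with each barrier counted from the separated molecules.

Shifts come next, one functional after another. With B3LYP-D3(BJ)/def2-SVP as the reference, B3LYP/6-31G(d)//B3LYP-D3(BJ)/def2-SVP gives a barrier, counted from the separated molecules, that is 13.2 kcal/mol higher, in electronic energy in the gas phase. Second stop: with B3LYP-D3(BJ)/def2-SVP as the reference, M06-2X/def2-TZVP//B3LYP-D3(BJ)/def2-SVP gives a barrier, counted from the separated molecules, that is 7.3 kcal/mol higher, in electronic energy in the gas phase. Third stop: with B3LYP-D3(BJ)/def2-SVP as the reference, PBE0-D3(BJ)/def2-SVP//B3LYP-D3(BJ)/def2-SVP gives a barrier, counted from the separated molecules, that is 2.1 kcal/mol lower, in electronic energy in the gas phase. Last come the two levels that share one functional and differ in basis set. Fourth stop: with B3LYP-D3(BJ)/def2-SVP as the reference, ωB97X-D/6-311+G(d,p)//B3LYP-D3(BJ)/def2-SVP gives a barrier, counted from the separated molecules, that is 7.0 kcal/mol higher, in electronic energy in the gas phase. Fifth stop: with B3LYP-D3(BJ)/def2-SVP as the reference, ωB97X-D/def2-TZVP//B3LYP-D3(BJ)/def2-SVP gives a barrier, counted from the separated molecules, that is 9.3 kcal/mol higher, in electronic energy in the gas phase.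

Now the barriers themselves, reference in front, then the levels in the same order. On the geometries optimised at B3LYP-D3(BJ)/def2-SVP, the saddle point's and those of the minima on both sides, the barrier in electronic energy above the separated molecules in the gas phase comes to 4.9 kcal/mol at B3LYP-D3(BJ)/def2-SVP, 18.1 kcal/mol at B3LYP/6-31G(d), 12.2 kcal/mol at M06-2X/def2-TZVP, 2.8 kcal/mol at PBE0-D3(BJ)/def2-SVP, 11.9 kcal/mol at ωB97X-D/6-311+G(d,p) and 14.2 kcal/mol at ωB97X-D/def2-TZVP.

Now the two ends of the path, with the relaxed molecules on each side. The reference stands at a -44.2 kcal/mol reaction energy between the separate, relaxed molecules of the two sides, in electronic energy at B3LYP-D3(BJ)/def2-SVP in the gas phase. The calculation gives a -34.3 kcal/mol reaction energy between the separate, relaxed molecules of the two sides, in electronic energy at B3LYP/6-31G(d)//B3LYP-D3(BJ)/def2-SVP in the gas phase. Next comes a -43.1 kcal/mol reaction energy between the separate, relaxed molecules of the two sides, in electronic energy at M06-2X/def2-TZVP//B3LYP-D3(BJ)/def2-SVP in the gas phase. Then there is a -55.1 kcal/mol reaction energy between the separate, relaxed molecules of the two sides, in electronic energy at PBE0-D3(BJ)/def2-SVP//B3LYP-D3(BJ)/def2-SVP in the gas phase. The pair with the shared functional starts with a -47.4 kcal/mol reaction energy between the separate, relaxed molecules of the two sides, in electronic energy at ωB97X-D/6-311+G(d,p)//B3LYP-D3(BJ)/def2-SVP in the gas phase. Its partner entry is a -44.9 kcal/mol reaction energy between the separate, relaxed molecules of the two sides, in electronic energy at ωB97X-D/def2-TZVP//B3LYP-D3(BJ)/def2-SVP in the gas phase.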